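`CC[C@:3]12O[C@H:7]([CH:2]=[CH:5]1)[C:8](C(F)(F)F)=[C:1]2C(F)(F)F>>CC[c:3]1o[cH:7][c:8](C(F)(F)F)[c:1]1C(F)(F)F.[CH:5]#[CH:2]`

`FC(F)[C@@:3]12O[C@@H:7]([CH:2]=[CH:5]1)[C:8](C(F)(F)F)=[C:1]2C(F)(F)F>>FC(F)[c:3]1o[cH:7][c:8](C(F)(F)F)[c:1]1C(F)(F)F.[CH:5]#[CH:2]`

Taken from left to right as drawn, the one reaction is a retro-Diels-Alder loss of an alkyne from a 7-oxanorbornadiene to a furan and so is the other.

Both reactions start from one bicyclic skeleton: a six-membered carbon ring of C3, C1, C8, C7, C2 and C5, with an oxygen bridging C3 and C7. Trifluoromethyl groups stand on C1 and C8, and C7 carries a hydrogen. Each left-hand side is that single molecule. Each right-hand side is two molecules: a furan, whose five-membered ring runs through the oxygen, C3, C1, C8 and C7, and acetylene, made up of C5 and C2 with their hydrogens.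

Two bonds break in each reaction: C3-C5 and C7-C2. No bond appears between atoms that were apart on the left. The change on the right lies in bonds already there. C3-C1 rises to a double bond, and C8-C7 rises to a double bond. C1-C8 drops to a single bond. C2-C5, double on the left, is triple on the right.

One group differs. The ethyl member has an ethyl group on C3, and the difluoromethyl member has a difluoromethyl group on that atom. On the left-hand side, the group therefore stands directly on an atom at one end of the breaking C3-C5 bond. On the right-hand side, it stands on C3 of the furan, next to the ring oxygen and on the new C3-C1 double bond. The acetylene carries neither group.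

Only the level changes; the reaction energies stay electronic and in the gas phase; structures are not part of the comparison: reactants and products are those optimised at B3LYP-D3(BJ)/def2-SVP for both levels; which member has the lower, that is the more negative, reaction energy is said only for differences above 1.0 kcal/mol; either member's reaction energy is a difference between the separate, relaxed molecules of the two sides: right-hand side less left-hand side.

At M06-2X/def2-TZVP, 10.0 kcal/mol is computed as the reaction energy of the ethyl member, 14.6 kcal/mol as that of the difluoromethyl member; the ethyl member's reaction energy is the lower of the two, by 4.6 kcal/mol.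

For the reaction energy at ωB97M-V/def2-TZVP the calculation returns 14.7 kcal/mol for the ethyl member and 18.9 kcal/mol for the difluoromethyl member; the ethyl member's reaction energy is the lower of the two, by 4.2 kcal/mol.

On paper, the difluoromethyl member's reaction forwards and the ethyl member's backwards add up to an exchange, whose energy is the difluoromethyl member's reaction energy less the ethyl member's.

The step from M06-2X/def2-TZVP to ωB97M-V/def2-TZVP changes the reaction energy of the ethyl member by +4.7 kcal/mol and that of the difluoromethyl member by +4.3 kcal/mol; the difference was +4.6 kcal/mol and becomes +4.2 kcal/mol: a change of 0.4 kcal/mol.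

From 157 reactions of this class 202 pairs were formed and counted: 0.2 kcal/mol is the median size of a difference's change, 4.5 kcal/mol that of a reaction energy's shift; in eight pairs out of ten the change is 0.8 kcal/mol or less; for the 100 pairs that can be ranked at M06-2X/def2-TZVP, the ranking at ωB97M-V/def2-TZVP is the same in 95, reversed in none and too close to call in 5; that count includes this pair.

On a further pair from this class, the difference at M06-2X/def2-TZVP serves as the estimate at ωB97M-V/def2-TZVP, to within 0.8 kcal/mol eight times out of ten; the ranking is kept in 95 of 100 ranked pairs; one reaction energy alone shifts by 4.5 kcal/mol in the median, at least double the 0.2 kcal/mol of a difference; what is measured is the change of level, not the error of either level.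

Held against that rule, this pair's difference changes by 0.4 kcal/mol, within the rule's 0.8 kcal/mol; the ethyl member stays the lower member, at M06-2X/def2-TZVP and at ωB97M-V/def2-TZVP.

How often such an estimate holds was counted on some computed cases of the class; for further cases it may hold less often.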